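The drawings show the whole arrangement. The dienophile `O=C1C=CC(=O)[C:7](Cl)=[CH:8]1` carries a chlorine on C7 and a hydrogen on C8, and each of these two carbons is bonded to a carbonyl carbon of the ring. The diene is `[CH2:3]=[CH:4][C:6](=[CH2:9])F` in the fluoro member and `[CH2:3]=[CH:4][C:6](=[CH2:9])Cl` in the chloro member, with its methylene ends at C3 and C9. Two new bonds form, C3-C8 and C9-C7. C4-C6 rises to a double bond, while C3-C4, C6-C9 and C8-C7 each drop to a single bond. The one change between the members is the group on C6, fluorine in one and chlorine in the other. C6 forms no new bond of its own, yet it stands directly next to C9, one of the two diene atoms that does.

The forecaster reasoned that fluorine would donate its lone pair into the diene more strongly than chlorine, and that the electron-poor dienophile would welcome this. The forecaster argued that a chlorine on C6 would meet stronger repulsion from the chlorine and the carbonyl oxygen around C7. The forecaster concluded that the fluoro member would have the lower barrier, and that a definite gap would separate the two.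

For the energies, barriers are counted from the separated molecules; unless something else is named they are given in electronic energy, in the gas phase, at ωB97M-V/def2-TZVP//B3LYP-D3(BJ)/def2-SVP. On the direction of the effect, the blind forecast that the fluoro member would have the lower barrier does not hold: the barrier in electronic energy above the separated molecules at ωB97M-V/def2-TZVP//B3LYP-D3(BJ)/def2-SVP in the gas phase for the chloro member, 14.8 kcal/mol, is lower than that for the fluoro member, 15.9 kcal/mol. The blind forecast of 1.2 kcal/mol for the gap by which the fluoro member would lie below the other, both barriers taken in electronic energy above the separated molecules at ωB97M-V/def2-TZVP//B3LYP-D3(BJ)/def2-SVP in the gas phase, came out 2.3 kcal/mol too large. In the calculation, the barrier in electronic energy above the separated molecules at ωB97M-V/def2-TZVP//B3LYP-D3(BJ)/def2-SVP in the gas phase of the chloro member lies 1.1 kcal/mol below that of the fluoro member.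

What do the two transition states look like at the forming bonds? The halogen stands next to C9, and the bonds to look at are C9-C7 and C3-C8 at the other end of the diene. In the optimised structures, C3-C8 at the transition state of the fluoro member, 2.09 Å, is shorter than C9-C7, 2.36 Å. For the other member, C3-C8 at the transition state of the chloro member, 2.11 Å, is shorter than C9-C7, 2.35 Å.

The remaining measures of these two bonds come next. The bond orders are of Wiberg's kind, in the IAO basis, at B3LYP-D3(BJ)/def2-SVP. Across the pair, the two members are about the same in the C3-C8 distance, the C9-C7 distance, the mean share of their change in bond order that the two forming bonds have made and the synchronicity, all at the transition state. The transition state is early in both members.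

Where the step ends is the next question. The fluoro member comes to a reaction energy for the fluoro member of -45.1 kcal/mol in electronic energy between the separate, relaxed molecules of the two sides at ωB97M-V/def2-TZVP//B3LYP-D3(BJ)/def2-SVP in the gas phase. The chloro member shows a reaction energy for the chloro member of -46.1 kcal/mol in electronic energy between the separate, relaxed molecules of the two sides at ωB97M-V/def2-TZVP//B3LYP-D3(BJ)/def2-SVP in the gas phase.

Beside the barriers given above, the barrier in electronic energy above the separated molecules at B3LYP-D3(BJ)/def2-SVP in the gas phase for the fluoro member, 9.3 kcal/mol, is higher than that for the chloro member, 7.9 kcal/mol.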